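As drawn, the diene `[CH2:8]=[CH:7]/[CH:6]=[CH:5]/SC` carries a methylthio group on C5, one terminus of the four-carbon chain C5 to C8, and its other terminus, C8, is a methylene end. The alkene `[CH2:9]=[CH:2]C(N)=O` carries a primary amide group on C2, and its other carbon, C9, is also a methylene end. Two bonds form on every path, and the fork lies in which carbons they join. In the ortho pairing, written out in `CS/[CH:5]=[CH:6]/[CH:7]=[CH2:8].NC(=O)[CH:2]=[CH2:9]>>CS[C@@H:5]1[CH:6]=[CH:7][CH2:8][CH2:9][C@@H:2]1C(N)=O`, C8-C9 and C5-C2 form, placing the methylthio and amide groups on adjacent ring carbons. In the meta pairing C8-C2 and C5-C9 form, and C9 stands between the two groups in the ring. In either pairing C7-C6 rises to a double bond, while C8-C7, C6-C5 and C9-C2 drop to single bonds. Each pairing comes in an endo and an exo form, all four with the diene s-cis and six reacting atoms in the ring of the transition state. The products are `CS[C@@H]1C=CCC[C@@H]1C(N)=O` (endo ortho), `CS[C@@H]1C=CC[C@@H](C(N)=O)C1` (exo meta), `CS[C@@H]1C=CC[C@H](C(N)=O)C1` (endo meta) and `CS[C@H]1C=CCC[C@@H]1C(N)=O` (exo ortho).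

The forecaster reasoned that the sulfur lone pair would push electron density along the chain and that C8 would be the most nucleophilic carbon of the diene. It reasoned that the amide group would withdraw from the alkene and that C9 would be its more electrophilic site. The forecaster expected that the strongest bonding interaction would pair C8 with C9. It reasoned that the meta pairing would mismatch the polarities, and it expected that both meta paths would lie higher. The forecaster reasoned that within each pairing the endo path would lie below the exo path through overlap of the amide carbonyl with C6 and C7. It judged that the mismatch would cost more than the loss of that overlap, and it expected that the exo ortho path would stay below the endo meta path. It expected that the exo meta path would be the highest of the four.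

What follows is electronic energy at ωB97M-V/def2-TZVP on geometries from B3LYP-D3(BJ)/def2-SVP in the gas phase wherever nothing else is named, with each barrier counted from the separated molecules. The blind forecast that the barriers would rise in the order the endo ortho path, the exo ortho path, the endo meta path and the exo meta path holds as far as the calculation tells them apart: in rising order of the barrier in electronic energy above the separated molecules at ωB97M-V/def2-TZVP//B3LYP-D3(BJ)/def2-SVP in the gas phase: the endo ortho path, 14.1 kcal/mol, and the exo ortho path, 14.3 kcal/mol, about the same; the exo meta path, 16.7 kcal/mol, and the endo meta path, 17.3 kcal/mol, about the same.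

The transition states themselves can now be examined, path by path. The bond orders are of Wiberg's kind, in the IAO basis, at B3LYP-D3(BJ)/def2-SVP. Begin with the endo ortho path. C5-C2 at the transition state of the endo ortho path, 2.51 Å, is longer than C8-C9, 2.04 Å. In the same structure, C8-C9 has made 48% of its change in bond order at the transition state of the endo ortho path, and C5-C2 has made 24% of its change in bond order. Now the exo meta path. C8-C2 at the transition state of the exo meta path, 2.31 Å, is longer than C5-C9, 2.14 Å. Here C8-C2 has made 33% of its change in bond order at the transition state of the exo meta path, and C5-C9 has made 41% of its change in bond order. The endo meta path comes next. C8-C2 at the transition state of the endo meta path, 2.26 Å, is longer than C5-C9, 2.19 Å. In this structure C8-C2 has made 34% of its change in bond order at the transition state of the endo meta path, and C5-C9 has made 40% of its change in bond order. The exo ortho path returns to the ortho pairing. C8-C9 at the transition state of the exo ortho path, 2.04 Å, is shorter than C5-C2, 2.53 Å. Its bond orders give the same account: C8-C9 has made 47% of its change in bond order at the transition state of the exo ortho path, and C5-C2 has made 25% of its change in bond order. Across the set, the transition state is early in all four paths.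

With the four structures in view, the barriers can be set side by side. Within the ortho pairing, the barrier in electronic energy above the separated molecules at ωB97M-V/def2-TZVP//B3LYP-D3(BJ)/def2-SVP in the gas phase of the exo ortho path and that of the endo ortho path lie 0.2 kcal/mol apart, which counts as about the same. The endo ortho path and the exo ortho path lie too close to name a winner. Turning to the meta pairing, the barrier in electronic energy above the separated molecules at ωB97M-V/def2-TZVP//B3LYP-D3(BJ)/def2-SVP in the gas phase of the exo meta path lies 2.6 kcal/mol above that of the endo ortho path. Likewise, the barrier in electronic energy above the separated molecules at ωB97M-V/def2-TZVP//B3LYP-D3(BJ)/def2-SVP in the gas phase of the endo meta path lies 3.2 kcal/mol above that of the endo ortho path.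

The products come next. In rising order of the reaction energy in electronic energy between the separate, relaxed molecules of the two sides at ωB97M-V/def2-TZVP//B3LYP-D3(BJ)/def2-SVP in the gas phase: the exo ortho path, -46.5 kcal/mol, and the exo meta path, -46.1 kcal/mol, and the endo ortho path, -45.9 kcal/mol, and the endo meta path, -45.8 kcal/mol, about the same.

One further set of barriers can be placed beside these. It holds a barrier on the endo ortho path of 6.2 kcal/mol in electronic energy above the separated molecules at B3LYP-D3(BJ)/def2-SVP in the gas phase. Next comes a barrier on the exo meta path of 10.6 kcal/mol in electronic energy above the separated molecules at B3LYP-D3(BJ)/def2-SVP in the gas phase. Then comes a barrier on the endo meta path of 11.0 kcal/mol in electronic energy above the separated molecules at B3LYP-D3(BJ)/def2-SVP in the gas phase. With them stands a barrier on the exo ortho path of 6.6 kcal/mol in electronic energy above the separated molecules at B3LYP-D3(BJ)/def2-SVP in the gas phase.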